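`C[C:8]1(C)[CH:7]=[CH:5][CH:4]=[C:9](C2CCC2)[S:2]1>>C[C:8](C)=[CH:7]/[CH:5]=[CH:4]\[C:9](C1CCC1)=[S:2]`

`CCO[C:9]1=[CH:4][CH:5]=[CH:7][C:8](C)(C)[S:2]1>>CCO[C:9](/[CH:4]=[CH:5]\[CH:7]=[C:8](C)C)=[S:2]`

Read from left to right, both reactions drawn here are of one class: each is a six-electron ring opening of a 2H-thiopyran, in which the bond from sulfur to the saturated ring carbon breaks, to an open-chain thiocarbonyl compound with a cis middle double bond.

The two structures differ at a single position: C9 carries a cyclobutyl group in the cyclobutyl member and an ethoxy group in the ethoxy member. The cyclobutyl group is attached through one of its ring carbons, the ethoxy group through its oxygen. Everything else in the two drawings is shared. Each reactant is a six-membered ring of one sulfur and five carbons, with two methyl groups on its one saturated ring carbon. Going round the ring, S2 is bonded to C8 and C9, and the carbon chain runs C8, C7, C5, C4, C9, with double bonds drawn at C7-C5 and C4-C9. In both members S2-C8 breaks, and no bond is drawn as forming. C7-C5 drops to a single bond, and C4-C9 drops to a single bond. C8-C7 rises to a double bond, C5-C4 rises to a double bond, and S2-C9 rises to a double bond. The varied group therefore stands on C9, an atom bonded directly to S2, which is one end of the breaking bond. In each product, an open chain, S2 is a terminal thiocarbonyl sulfur on C9, which keeps the varied group, and C8 carries the two methyl groups at the far end of the chain.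

A gap is called only where it is larger than 1.0 kcal/mol; all barriers here come from one level, B3LYP-D3(BJ)/def2-SVP, in the gas phase; the two barriers have the same kind of zero: the reactant at its lowest located minimum; one set of geometries, from B3LYP-D3(BJ)/def2-SVP, serves both kinds of energy, and the harmonic frequencies come from there too; to get the zero-point-corrected energy, the harmonic vibrations' zero-point energy is added to the electronic energy. The barriers in electronic energy are 23.5 kcal/mol for the cyclobutyl member and 16.4 kcal/mol for the ethoxy member; the ethoxy member's is the lower by 7.1 kcal/mol. The cyclobutyl member's barrier stands at 22.2 kcal/mol and the ethoxy member's at 15.2 kcal/mol in the zero-point-corrected energy; the gap is 7.0 kcal/mol, and the lower barrier is the ethoxy member's. The cyclobutyl member's barrier moves by -1.3 kcal/mol from electronic energy to the zero-point-corrected energy, the ethoxy member's by -1.2 kcal/mol: the gap (the ethoxy member's barrier less the cyclobutyl member's) goes from -7.1 kcal/mol to -7.0 kcal/mol and so moves by 0.1 kcal/mol. For the 263 pairs counted in this class, which 242 reactions make up, the same change of the kind of energy moves a barrier by 1.3 kcal/mol in the median and a pair's gap by 0.1 kcal/mol, sizes without sign; eight of ten gaps move by 0.2 kcal/mol or less; among the 160 pairs with a called gap in electronic energy the order is the same in the zero-point-corrected energy for 158, the other way round for none and too close to call for 2; the count takes in this pair too. If a further pair of this class is in question, the gap in electronic energy carries over to the zero-point-corrected energy as it is, within 0.2 kcal/mol in eight cases of ten; the barriers themselves move at least twice as far: 1.3 kcal/mol in the median against 0.1 kcal/mol; what is counted is what the change of the kind of energy does to a pair's gap, not the error of the harmonic treatment. Here the gap moves by 0.1 kcal/mol, which is within the allowance of 0.2 kcal/mol; and the order stands: the lower barrier is the ethoxy member's in electronic energy and in the zero-point-corrected energy.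

How often such an estimate holds was counted on some computed cases of the class; for further cases it may hold less often.

Outside that comparison, on the same geometries, the more reliable ωB97M-V/def2-TZVP gives electronic barriers of 31.7 kcal/mol for the cyclobutyl member and 25.4 kcal/mol for the ethoxy member.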